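`COC[C:2]#[N+:4][S-:1].CS[CH:9]=[CH2:7]>>COC[C:2]1=[N:4][S:1][CH2:7][C@@H:9]1SC`

`[CH:2]#[N+:4][S-:1].CS[CH:9]=[CH2:7]>>CS[C@H:9]1[CH:2]=[N:4][S:1][CH2:7]1`

Each of the two reactions drawn here, read from left to right, is a 1,3-dipolar cycloaddition of a nitrile sulfide to an alkene.

One group separates the two drawings: C2 of the nitrile sulfide carries a methoxymethyl group in the methoxymethyl member and a plain hydrogen in the hydrogen member. The rest of the drawing is the same in both, apart from the configuration drawn at C9 of the product, which is arbitrary, as each reaction gives both enantiomers. Each nitrile sulfide is a three-atom chain of C2, N4 and S1, with a triple bond drawn between C2 and N4, a positive charge on N4 and a negative charge on S1. The alkene partner in both members is methyl vinyl sulfide: C9 bears the methylthio group and C7 is the methylene end of the double bond. Two bonds form, C2-C9 and S1-C7, and no bond breaks. C9-C7 drops to a single bond, and C2-N4 is drawn as a double bond in the product. The changed group sits directly on a reacting atom: C2 is one end of the nitrile sulfide chain and takes on the new bond C2-C9. Each product is a neutral five-membered ring of one sulfur, one nitrogen and three carbons. In that ring, S1 stays bonded to N4, C9 holds the methylthio group, and C2 keeps the group it started with.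

Each structure is the one optimised in the gas phase, and the solvent model is laid on it by a single point; for either member a barrier is the height above the separated molecules; electronic energy and the level B3LYP-D3(BJ)/def2-SVP hold for every barrier here; at 1.0 kcal/mol or less a gap counts as too close to call.

The methoxymethyl member comes to a barrier of 4.3 kcal/mol in the gas phase, the hydrogen member to one of 5.9 kcal/mol; the methoxymethyl member's is the lower by 1.6 kcal/mol.

In a conductor-like polarizable continuum model of acetonitrile, the methoxymethyl member has a barrier of 7.5 kcal/mol and the hydrogen member one of 9.1 kcal/mol; the methoxymethyl member's is the lower by 1.6 kcal/mol.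

Between the gas phase and the conductor-like model of acetonitrile the two barriers move by +3.2 kcal/mol (the methoxymethyl member) and +3.2 kcal/mol (the hydrogen member); the gap, the hydrogen member's barrier less the methoxymethyl member's, stays at +1.6 kcal/mol: no move, to the tenth.

Taking the counted pairs of the class together, 522 pairs of 364 reactions, barriers move by 2.9 kcal/mol in the median, gaps by 0.6 kcal/mol, each taken without its sign; in eight of ten pairs the gap moves by 1.2 kcal/mol at most; of the 284 pairs whose gap is called in the gas phase, the order is kept in the conductor-like model of acetonitrile by 235, turned round by 1 and too close to call for 48; this pair is one of those counted.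

As for a further pair of this class, what the gap is in the gas phase serves as the estimate in the conductor-like model of acetonitrile, and 1.2 kcal/mol is what eight of ten keep within; against a gap's 0.6 kcal/mol, a barrier's own median move is 2.9 kcal/mol: twice as much or more; none of these numbers says how accurate the continuum model is.

The gap of this pair moves by 0.0 kcal/mol, which lies within the 1.2 kcal/mol of eight in ten; the order of the two holds, with the methoxymethyl member the lower in the gas phase as in the conductor-like model of acetonitrile.

How often such an estimate holds was counted on some computed cases of the class; for further cases it may hold less often.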